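`c1cncc(-[n:2]2[n:9][cH:7][n:6][n:4]2)c1>>c1cncc([N-:2][N+:9]#[CH:7])c1.[N:6]#[N:4]`

`CC[n:2]1[n:9][cH:7][n:6][n:4]1>>CC[N-:2][N+:9]#[CH:7].[N:6]#[N:4]`

One class holds both reactions shown: taken from left to right as drawn, either one is a loss of dinitrogen from a 2-substituted tetrazole to a nitrile imine.

The 3-pyridyl member and the ethyl member share one ring on the left-hand side: a five-membered tetrazole ring of four nitrogens and one carbon, running N2, N9, C7, N6, N4 and closing back to N2. Each left-hand side is a single molecule. Each right-hand side is two molecules: a three-atom chain of N2, N9 and C7, and a dinitrogen molecule made up of N4 and N6. The two bonds C7-N6 and N2-N4 break, and the ring is gone from the right-hand side. No pair of atoms is bonded on the right-hand side that is unbonded on the left. The right-hand side draws C7-N9 as a triple bond and N4-N6 as a triple bond, and it carries formal charges that the left-hand side lacks: plus on N9, minus on N2. The one group that is changed is the substituent on N2: a pyridine ring bonded through a ring carbon in the 3-pyridyl member, an ethyl group bonded through its methylene carbon in the ethyl member. On the left-hand side this group sits directly on N2, a ring nitrogen bonded to N4 and N9 and thus an atom whose bond changes. On the right-hand side it sits on that same N2, now the negatively charged end of the chain, with N9 as its neighbour and C7 at the other end.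

What is compared throughout is the electronic reaction energy in the gas phase; lower means more negative or less positive, and a lower member is named only where the two differ by more than 1.0 kcal/mol; a reaction energy is, for both members, the difference between the separate, relaxed molecules of the two sides, left-hand side subtracted from right-hand side; structures are not part of the comparison: reactants and products are those optimised at B3LYP-D3(BJ)/def2-SVP for both levels. Taken at B3LYP/def2-SVP, the reaction energy is 17.1 kcal/mol in the 3-pyridyl member's case and 24.2 kcal/mol in the ethyl member's: the 3-pyridyl member is lower in reaction energy by 7.1 kcal/mol. The reaction energies at B3LYP-D3(BJ)/def2-SVP are 20.4 kcal/mol (the 3-pyridyl member) and 27.2 kcal/mol (the ethyl member); the 3-pyridyl member's reaction energy is the lower of the two, by 6.8 kcal/mol. The ethyl member's reaction energy less the 3-pyridyl member's equals the energy of an exchange on paper, in which the ethyl member's reaction runs forwards and the 3-pyridyl member's backwards. Between B3LYP/def2-SVP and B3LYP-D3(BJ)/def2-SVP the shifts in reaction energy are +3.3 kcal/mol for the 3-pyridyl member, +3.0 kcal/mol for the ethyl member; the difference reads +7.1 kcal/mol at B3LYP/def2-SVP and +6.8 kcal/mol at B3LYP-D3(BJ)/def2-SVP and so changes by 0.3 kcal/mol. In this class, where 46 pairs of 46 reactions are counted, 0.3 kcal/mol is the median size of a difference's change, 3.2 kcal/mol that of a reaction energy's shift; in eight pairs out of ten the change is 1.1 kcal/mol or less; for the 26 pairs that can be ranked at B3LYP/def2-SVP, the ranking at B3LYP-D3(BJ)/def2-SVP is the same in 24, reversed in none and too close to call in 2; that count includes this pair. If a further pair from the class is to be judged, no correction is applied: the difference at B3LYP/def2-SVP is taken over at B3LYP-D3(BJ)/def2-SVP, and eight times out of ten that misses by 1.1 kcal/mol or less; the ranking is kept in 24 of 26 ranked pairs; one reaction energy alone shifts by 3.2 kcal/mol in the median, at least double the 0.3 kcal/mol of a difference; the counts compare one setting with the other and give no verdict on either level. Held against that rule, this pair's difference changes by 0.3 kcal/mol, within the rule's 1.1 kcal/mol; the 3-pyridyl member stays the lower member, at B3LYP/def2-SVP and at B3LYP-D3(BJ)/def2-SVP.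

How often such an estimate holds was counted on some computed cases of the class; for further cases it may hold less often.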